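`FC(F)C[C:8](CC(F)F)=[O+:5][O-:6]`

Two identical side chains sit on C8 in `FC(F)C[C:8](CC(F)F)=[O+:5][O-:6]>>FC(F)C[C:8]1(CC(F)F)[O:6][O:5]1`: each joins C8 through a methylene carbon, and the next carbon along carries two fluorine atoms and one hydrogen. As drawn, from left to right, this step is a closure of a carbonyl oxide to a dioxirane.

What is the molecule on the left? It is the carbonyl oxide `FC(F)C[C:8](CC(F)F)=[O+:5][O-:6]`. C8 is doubly bonded to O5, and O5 is singly bonded to the terminal O6. O5 carries the formal positive charge and O6 the formal negative charge. C8 has three neighbours here, the two methylene carbons and O5, and it bears no hydrogen.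

What is the molecule on the right? It is the dioxirane `FC(F)C[C:8]1(CC(F)F)[O:6][O:5]1`, a three-membered ring of C8, O5 and O6 with no formal charge on any atom. C8 has four neighbours here: the two methylene carbons and both oxygens.

Which bonds change? C8-O6 forms, the one new bond on the product side, and it joins the negatively charged oxygen to the carbon. C8-O5 drops to a single bond. No bond is gone on the product side.

The comparison is of electronic energies in the gas phase; the two levels differ in how the energy is computed, not in the structures: the geometries are those of B3LYP-D3(BJ)/def2-SVP; each reaction energy is taken between the reactant and the product, each at its lowest located minimum. At B3LYP-D3(BJ)/def2-SVP this step's reaction energy is -19.0 kcal/mol; at ωB97M-V/def2-TZVP it is -24.2 kcal/mol; the shift is -5.2 kcal/mol. Among the 32 steps counted for this class, the median shift is -4.6 kcal/mol, with eight of ten between -5.9 kcal/mol and -3.8 kcal/mol; this step is among those counted and lies inside that span. For a further step in this class, take 4.6 kcal/mol off its reaction energy at B3LYP-D3(BJ)/def2-SVP to estimate the one at ωB97M-V/def2-TZVP, with a margin of 1.3 kcal/mol, as far as that span reaches from the median; the margin tells how well the one level can stand in for the other in this class, not how accurate either is. Applied to this step, the rule turns -19.0 kcal/mol into -23.6 kcal/mol (less 4.6 kcal/mol), against -24.2 kcal/mol at ωB97M-V/def2-TZVP, 0.6 kcal/mol away, inside the margin; if the 4.6 kcal/mol is left out, the gap comes to 5.2 kcal/mol.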